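Trace the step `O=[C:8]=[CH2:7].C[Si](C)(C)[C:3]#[CH:5]>>C[Si](C)(C)[C:3]1=[CH:5][CH2:7][C:8]1=O` along its path from the reactant end, and state how high its barrier is.

At the reactant end two separate molecules stand as drawn, `[CH2:7]=[C:8]=O` and `[CH:5]#[C:3][Si](C)(C)C`. In the ketene, C8 carries the oxygen and is doubly bonded to C7, a methylene end with two hydrogens. In the alkyne, C3 carries the trimethylsilyl group and is triply bonded to C5, which carries one hydrogen. The step drawn here, read from left to right, is a [2+2] cycloaddition of a ketene with an alkyne to a cyclobutenone. The drawn product `C[Si](C)(C)[C:3]1=[CH:5][CH2:7][C:8]1=O` has a four-membered ring with a carbonyl group and a double bond in it. Reading the labels, C7-C5 forms and C8-C3 forms, so the carbon bearing silicon ends up bonded to the carbonyl carbon. C7-C8 drops to a single bond and C3-C5 drops to a double bond. The carbon-oxygen bond is drawn double on both sides, and the silyl group stays on C3. C5 keeps its hydrogen, and C7 keeps its two hydrogens as the methylene group of the ring. Each alkyne carbon thus gains one new carbon neighbour, and each ketene carbon likewise. In the drawn product C3 and C5 are the two carbons of the ring double bond, and C8 is the ring carbonyl carbon, with C7 between C5 and C8.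

Two conventions hold for what comes. The level is B3LYP-D3(BJ)/def2-SVP in the gas phase and the energies are given in electronic energy, unless something else is named; a barrier is counted from the complex of the two partners. By bond order is meant the Wiberg bond order in the IAO basis.

Take the two new bonds, C8-C3 and C7-C5, at a point on the climb. 25% into the stretch of the path in which the bonds change, the electronic energy at B3LYP-D3(BJ)/def2-SVP in the gas phase stands at 23.5 kcal/mol above the complex of the two partners; C7-C5 is 2.61 Å long (bond order 0.09), C8-C3 is 1.98 Å long (0.30).

Where does the transition state lie? The transition state lies at 46% of the stretch of the path in which the bonds change. How high is the barrier at that transition state? The calculation gives a 28.8 kcal/mol barrier in electronic energy above the complex of the two partners at B3LYP-D3(BJ)/def2-SVP in the gas phase. Beside it stands a 33.4 kcal/mol barrier in electronic energy above the complex of the two partners at ωB97M-V/def2-TZVP//B3LYP-D3(BJ)/def2-SVP in the gas phase.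

Which of the two new bonds, C7-C5 or C8-C3, has come further there? At the transition state, C7-C5 is less advanced than C8-C3. How far have the bond changes come at this transition state? Judged by how far the bond changes have come at the transition state, 47% on average (under 40% early, over 60% late), the transition state is central; the per cent of the stretch says where it lies on the way, which is another measure.

Do C7-C5 and C8-C3 change together or one after the other? Along the path C8-C3 changes before C7-C5. C8-C3 reaches half of its change at 38% of the stretch of the path in which the bonds change, and C7-C5 reaches half of its change at 57% of that stretch. The path has a single stage.

Once more the atoms C5, C7, C3 and C8 are the ones to look at. 99% into the stretch of the path in which the bonds change, the electronic energy at B3LYP-D3(BJ)/def2-SVP in the gas phase stands at 8.8 kcal/mol below the complex of the two partners; C7-C5 is 1.67 Å long (bond order 0.94), C8-C3 is 1.50 Å long (0.98). At 99% of that stretch the path is not yet at its end: the energy there lies 21.6 kcal/mol above the minimum at the product end of the path. The step has a reaction energy of -30.4 kcal/mol in electronic energy between the minima at the two ends of the path at B3LYP-D3(BJ)/def2-SVP in the gas phase.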